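`[Rh+2:4]<-1<-2<-3<-4([O:5]C(C(C)(C)C)=[O:6])(<-[cH]5[cH-]1[cH]2[cH]3[cH]54)<-[n:3]1c(O)c(c(C(=O)O)nc1-c1[cH:1]c(ccc1)C)O`

We begin with what holds still on both sides of the step: N3 stays on Rh4, the carbon ring stays on the metal, and the pyrimidine ring keeps its hydroxy groups, its carboxylic acid and its aryl arm with the methyl group. Here is the step on our board: `[Rh+2:4]<-1<-2<-3<-4([O:5]C(C(C)(C)C)=[O:6])(<-[cH]5[cH-]1[cH]2[cH]3[cH]54)<-[n:3]1c(O)c(c(C(=O)O)nc1-c1[cH:1]c(ccc1)C)O>>[Rh+2:4]<-1<-2<-3<-45(<-[cH]6[cH]4[cH-]3[cH]2[cH]61)(<-[n:3]1c(nc(C(O)=O)c(c1O)O)-c1[c:1]5c(C)ccc1)<-[O:5]=C(C(C)(C)C)[OH:6]`. OrbMol v2 (a neural network potential) gave the structures and energies. Arrows in the drawing mark atoms through which ligands lend electrons to the metal, and neighbouring carbons with arrows are held side-on as one unit. At the start Rh4 carries cyclopentadienyl and pivalate. At the start C1 touches Rh4, a contact that is not drawn. In the drawing Rh4-C1 and H1-O6 form while C1-H1 breaks. The drawing shows a metalation of an aromatic carbon by rhodium, with the proton passed to a bound carboxylate. The whole holds a single positive charge overall, with no counterion.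

The forecaster saw the drawing, the type of step and a note on the start, and no number. The forecaster took the cationic rhodium under a small, unsubstituted, weakly donating ring for an electrophilic centre suited to an acidic, proton-shedding activation of C1-H1. With N3 in place, pivalate held through O5 alone and free O6 near H1, little reorganisation seemed to remain, and the electron-rich carboxylate looked like a good internal base, which pointed to a modest barrier. The methyl group beside C1 crowded the forming bond, and bringing the aryl and pyrimidine rings toward coplanarity pushed the hydroxy group next to N3 toward the metal, where a hydrogen bond to pivalate at the start might be partly lost at the transition state, and these features kept the barrier from going lower. The new bonds from Rh4 to C1 and from O6 to H1, with the neutral acid still held through O5, seemed roughly to repay the broken C1-H1 bond and the lost attraction between metal and carboxylate. Strain from the methyl group took back part of the gain, and the forecaster settled on a step just downhill. The saddle point was pictured as a concerted one, with the metal-carbon distance already near bonding length and the proton roughly midway to O6.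

Now let us put that forecast against the calculation. OrbMol v2 aims to copy ωB97M-V/def2-TZVPD, and a small network trained at this level on like steps corrected its electronic energies. The barrier starts from the form with one free carboxylate arm, not from the chelate. Counting starts at the first minimum, in gas-phase electronic energy. We read off a 7.0 kcal/mol barrier. The path started from a single starting conformer. The forecast of 9.0 kcal/mol for the barrier proved 2.0 kcal/mol too high. The second minimum sits 12.3 kcal/mol below the first. For end minus start the guess stood at -2.0 kcal/mol, 10.3 kcal/mol too high. Electronic energies hold no zero-point energy, while a hydrogen moves in this step.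

Our eye goes next to the atoms that move. At the saddle point Rh4-C1 comes to 2.21 Å; it is 2.46 Å in the reactant form and 2.04 Å in the product form. The guess of 2.20 Å for Rh4-C1 in the transition state lay 0.01 Å too short. In the reactant form C1-H1 is 1.09 Å, at the transition state 1.26 Å. For C1-H1 at the saddle the guess stood at 1.33 Å, 0.07 Å too long. At the transition state H1-O6 is 1.41 Å, in the product form 0.98 Å. We finish with the rest of the metal's surroundings and the angles on the board. Rh4-O5 goes from 2.02 Å in the reactant form to 2.06 Å at the saddle and to 2.13 Å in the product form. Rh4-N3 stands at 2.10 Å at the saddle, against 2.12 Å in the reactant form and 2.10 Å in the product form. The angle C1-H1-O6 measures 166° at the transition state. The angle N3-Rh4-C1 passes from 77° at the transition state to 79° in the product form. At the saddle point the angle O5-Rh4-C1 comes to 100°.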